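`CC(=O)[C:2]1=[CH:1][C@H:4](C)[S:6](=O)(=O)[CH2:5]1>>CC(=O)[C:2](/[CH:1]=[CH:4]/C)=[CH2:5].O=[S:6]=O`

`C[C@H:4]1[CH:1]=[C:2](c2ccncc2)[CH2:5][S:6]1(=O)=O>>C/[CH:4]=[CH:1]/[C:2](c1ccncc1)=[CH2:5].O=[S:6]=O`

The pair shown is made of two reactions of a single class: from left to right as drawn, a cheletropic loss of sulfur dioxide from a 3-sulfolene to a diene each time.

The acetyl member and the 4-pyridyl member share one ring on the left-hand side: five atoms, running C1, C2, C5, S6, C4 and back to C1, with two oxygen atoms on S6, a methyl group on C4 and a double bond between C1 and C2. On the right-hand side each member has two molecules: an open-chain diene and sulfur dioxide, which holds S6 and its two oxygen atoms. In both members C4-S6 and C5-S6 break, so S6 has no bond to carbon on the right-hand side and the ring is gone. C4-C1 rises to a double bond, C2-C5 rises to a double bond, and C1-C2 drops to a single bond. The diene chain runs C4, C1, C2, C5, with the methyl group on its end atom C4 and C5 a methylene end. The one group that is changed stands on C2: an acetyl group in the acetyl member, a 4-pyridyl group in the 4-pyridyl member. It stands on C2 on each side, on an atom whose bonds to C1 and C5 change and next to both of those atoms, while no bond within the group itself changes.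

Neither the kind of energy nor the level changes: each number is an electronic reaction energy at B3LYP-D3(BJ)/def2-SVP; the four numbers rest on the structures optimised in the gas phase; reaction energies are ranked with their signs, the more negative being the lower, and not ranked at 1.0 kcal/mol or less apart; right-hand side less left-hand side, taken between the separate, relaxed molecules of the two sides: that is either member's reaction energy.

The acetyl member's reaction energy in the gas phase amounts to 10.8 kcal/mol, the 4-pyridyl member's to 9.7 kcal/mol; the two differ by 1.1 kcal/mol, with the 4-pyridyl member the lower.

Taken in a conductor-like polarizable continuum model of toluene, the reaction energy is 13.0 kcal/mol in the acetyl member's case and 11.8 kcal/mol in the 4-pyridyl member's, so that the 4-pyridyl member lies 1.2 kcal/mol lower.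

The difference, the 4-pyridyl member's reaction energy less the acetyl member's, is itself a reaction energy: that of a formal exchange, the 4-pyridyl member's reaction run forwards and the acetyl member's run backwards.

On going from the gas phase to the conductor-like model of toluene the reaction energy of the acetyl member shifts by +2.2 kcal/mol, the one of the 4-pyridyl member by +2.1 kcal/mol; with its sign, the difference is -1.1 kcal/mol before and -1.2 kcal/mol after the change, 0.1 kcal/mol apart.

For this class the count runs over 365 pairs, which draw on 285 reactions: one reaction energy shifts by 1.7 kcal/mol and a pair's difference by 0.2 kcal/mol (median sizes); in eight pairs out of ten the difference changes by 0.5 kcal/mol at most; for the 269 pairs that can be ranked in the gas phase, the ranking in the conductor-like model of toluene is the same in 262, reversed in none and too close to call in 7; that count includes this pair.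

If a further pair from the class is to be judged, take the difference as it stands in the gas phase and use that value in the conductor-like model of toluene: eight pairs out of ten stay within 0.5 kcal/mol; in 262 of the 269 ranked pairs the lower member stays the same; for a single reaction energy the median shift is 1.7 kcal/mol, two times the difference's 0.2 kcal/mol or more; whether the continuum model is right in itself, these counts do not say.

This pair's own difference changes by 0.1 kcal/mol between the two settings, within the rule's 0.5 kcal/mol; the 4-pyridyl member stays the lower member, in the gas phase and in the conductor-like model of toluene.

How often such an estimate holds was counted on some computed cases of the class; for further cases it may hold less often.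

B3LYP-D3(BJ)/def2-SVP puts the gas-phase reaction energies too low: on the same geometries ωB97M-V/def2-TZVP gives +20.2 kcal/mol for the acetyl member and +17.7 kcal/mol for the 4-pyridyl member.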